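When people quote "the barrier" of one step, which number do they mean?

Let us look first at the groups around the reacting atoms in `C[C:2](=[CH2:3])[C:9](F)=[CH2:1].CC/[CH:6]=[N:7]/C>>CC[C@H:6]1[CH2:1][C:9](F)=[C:2](C)[CH2:3][N:7]1C`. In `[CH2:3]=[C:2](C)[C:9](=[CH2:1])F`, C9 carries the fluorine and C2 a methyl group, while C1 and C3 are bare methylene ends. In `CC/[CH:6]=[N:7]/C`, C6 carries an ethyl group and N7 a methyl group. Two bonds form: C1-C6 and C3-N7. C6-N7, C1-C9 and C2-C3 each drop to a single bond, while C9-C2 rises to a double bond. The drawn product `CC[C@H]1CC(F)=C(C)CN1C` is a ring of six atoms.

The step drawn here, read from left to right, is a hetero-Diels-Alder reaction of a diene with a heterodienophile.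

Before any calculation, a forecaster looked at these structures alone. The forecaster reasoned that the ethyl and methyl groups leave the carbon-nitrogen double bond unactivated. The forecaster reasoned that the fluorine withdraws by induction yet donates into the diene. It thought the methyl group on C2 donates weakly. It judged the diene to be a modestly electron-rich partner facing an electron-neutral one. It reasoned that this pairing lacks a strong push-pull, so the barrier should get no help from it. For the reaction energy, the forecaster reasoned that two pi bonds give way to two new single bonds, so the step should release a great deal of energy. It thought the carbon-nitrogen pi bond would be costly to lose, which should trim that release compared with an all-carbon case.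

Now to your question: one saddle point carries several barriers, each of them correct. Unless the sentence names something else, read every energy as electronic energy at ωB97M-V/def2-TZVP on geometries from B3LYP-D3(BJ)/def2-SVP in the gas phase and every barrier as measured from the separated molecules.

The bare electronic energy gives a barrier of 27.3 kcal/mol in electronic energy above the separated molecules at ωB97M-V/def2-TZVP//B3LYP-D3(BJ)/def2-SVP in the gas phase. The blind forecast of 27.0 kcal/mol for the barrier in electronic energy above the separated molecules at ωB97M-V/def2-TZVP//B3LYP-D3(BJ)/def2-SVP in the gas phase turned out 0.3 kcal/mol too low, which counts as a hit.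

Zero-point energy brings a barrier of 28.9 kcal/mol in electronic energy with zero-point energy above the separated molecules at ωB97M-V/def2-TZVP//B3LYP-D3(BJ)/def2-SVP in the gas phase. Enthalpy comes next, with a barrier of 28.2 kcal/mol in enthalpy above the separated molecules at ωB97M-V/def2-TZVP//B3LYP-D3(BJ)/def2-SVP in the gas phase. The step to free energy gives a barrier of 42.1 kcal/mol in free energy (harmonic, 1 atm) above the separated molecules at ωB97M-V/def2-TZVP//B3LYP-D3(BJ)/def2-SVP in the gas phase. A different treatment of the low modes leaves a barrier of 42.5 kcal/mol in free energy (low modes after Grimme, 1 atm) above the separated molecules at ωB97M-V/def2-TZVP//B3LYP-D3(BJ)/def2-SVP in the gas phase.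

One choice remains. The standard state of a free energy is the reference pressure or concentration at which each species is counted, and for dissolved species that reference is a concentration. On that reference, the harmonic treatment comes to a barrier of 40.2 kcal/mol in free energy (harmonic, 1 M) above the separated molecules at ωB97M-V/def2-TZVP//B3LYP-D3(BJ)/def2-SVP in the gas phase. The low-mode treatment arrives at a barrier of 40.6 kcal/mol in free energy (low modes after Grimme, 1 M) above the separated molecules at ωB97M-V/def2-TZVP//B3LYP-D3(BJ)/def2-SVP in the gas phase.

That leaves the place where the step leads. The path ends with a reaction energy that comes to -31.0 kcal/mol in electronic energy between the minima at the two ends of the path at B3LYP-D3(BJ)/def2-SVP in the gas phase. It also shows a reaction energy that comes to -31.6 kcal/mol in electronic energy between the minima at the two ends of the path at ωB97M-V/def2-TZVP//B3LYP-D3(BJ)/def2-SVP in the gas phase. The step has a reaction energy that comes to -33.1 kcal/mol in electronic energy between the separate, relaxed molecules of the two sides at ωB97M-V/def2-TZVP//B3LYP-D3(BJ)/def2-SVP in the gas phase. The blind forecast of -28.0 kcal/mol for the reaction energy in electronic energy between the separate, relaxed molecules of the two sides at ωB97M-V/def2-TZVP//B3LYP-D3(BJ)/def2-SVP in the gas phase turned out 5.1 kcal/mol too high.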